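Study notes, nitrile ylide plus alkyne. Left partner, `C[C:4]#[N+:8][CH2-:3]`: C4 carries a methyl group and is triple-bonded to N8, N8 has the formal plus, and C3 on the other side of N8 is a methylene end with the formal minus. Right partner, `C[C:5]#[C:2]C1OCCO1`: C5 carries a methyl group and C2 carries a ring. That ring is five-membered, three carbons and two oxygens, and it is attached through the carbon between the oxygens. Each alkyne carbon therefore has one substituent, and the two substituents differ.

Whole step as drawn: `C[C:4]#[N+:8][CH2-:3].C[C:5]#[C:2]C1OCCO1>>C[C:4]1=[N:8][CH2:3][C:5](C)=[C:2]1C1OCCO1`. The step drawn here, read from left to right, is a 1,3-dipolar cycloaddition of a nitrile ylide to an alkyne.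

Reading the labels across the arrow: C4 is joined to C2 and C3 is joined to C5, so those two bonds form. C2-C5 and C4-N8 are each drawn triple on the left and double on the right. The methyl groups stay on C4 and C5, and the oxygen ring stays on C2. On the right, C3 is a methylene bonded to N8 and C5, and C2 sits between C4 and C5. The right-hand side has a new five-membered ring of four carbons and one nitrogen, and it shows no formal charge. Still open from the drawing: how high the path climbs, and where its top lies.

Conventions for these notes: unless something else is named, an energy here is an electronic energy at B3LYP-D3(BJ)/def2-SVP in the gas phase, and a barrier is counted from the complex of the two partners. Also, bond orders are Wiberg bond orders in the IAO basis. The path runs in one stage.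

Start with the pair C4 and C2 and the pair C3 and C5 on the climb. In the calculation, at 25% of the stretch of the path in which the bonds change the electronic energy at B3LYP-D3(BJ)/def2-SVP in the gas phase is 9.8 kcal/mol above the complex of the two partners, with C4-C2 at 2.46 Å (bond order 0.16), C3-C5 at 2.63 Å (0.15).

Where does the transition state lie? The transition state comes at 30% of the stretch of the path in which the bonds change.

How far have the two forming bonds come there? The two forming bonds have made 18% of their change in bond order at the transition state, on average: by that measure (under 40% early, over 60% late) it is early; where it lies on the way, in per cent of the stretch, is another measure.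

How high is the barrier? The calculation gives a barrier of 10.0 kcal/mol in electronic energy above the complex of the two partners at B3LYP-D3(BJ)/def2-SVP in the gas phase. Beside it stands a barrier of 10.9 kcal/mol in electronic energy above the complex of the two partners at ωB97M-V/def2-TZVP//B3LYP-D3(BJ)/def2-SVP in the gas phase.

Next, look again at C4-C2 and C3-C5. On the computed path, at 97% of the stretch of the path in which the bonds change the electronic energy at B3LYP-D3(BJ)/def2-SVP in the gas phase is 63.1 kcal/mol below the complex of the two partners, with C4-C2 at 1.67 Å (bond order 0.96), C3-C5 at 1.58 Å (0.97). At 97% of that stretch the path is not yet at its end: the energy there lies 25.4 kcal/mol above the minimum at the product end of the path. The step comes out with a -88.5 kcal/mol reaction energy in electronic energy between the minima at the two ends of the path at B3LYP-D3(BJ)/def2-SVP in the gas phase.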